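In `C[C:7]1=[CH:2][CH:9]1[N:3](O)O>>C[C:7]1([N:3](O)O)[CH:2]=[CH:9]1` the bond to be made is N3-C7 and the bond to be broken is C9-N3. A class means here the same pattern of bonds that form, break or change their order, between the same elements; its members are steps of two public data sets, computed anew.

The reactant is a cyclopropene, a three-membered carbon ring with one double bond in it. That double bond runs between C7 and C2. C7 carries a methyl group and no hydrogen, and C2 carries a single hydrogen. The third ring carbon, C9, is the saturated one: it is bonded to both alkene carbons, and it carries one hydrogen and the nitrogen N3. N3 has three bonds as drawn, one to C9 and one to each of two hydroxy groups. Both molecules are drawn neutral, and the two sides hold the same atoms, so this is an isomerisation, with nothing to add to the flask and nothing to lose from it.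

A synthetic chemist reads the drawing as a substituent changing its carbon on a small ring. The nitrogen, with both of its hydroxy groups still attached, leaves C9 and lands on C7, one end of the alkene. The double bond has to give way to make room: C7-C2 drops to a single bond, and C9-C2 rises to a double bond. The carbon skeleton remains a three-membered ring throughout the drawing, and the methyl group stays where it was.

What is new in the product is the N3-C7 bond and the C9-C2 double bond. C7 is now the saturated ring carbon, bearing the methyl group and N3 and carrying no hydrogen, while C2 and C9 are the alkene carbons, with one hydrogen each.

Geometries from B3LYP-D3(BJ)/def2-SVP; on them electronic energies in the gas phase, barriers from the minimum at the reactant end of the path. This step's barrier is 64.3 kcal/mol at M06-2X/def2-TZVP and 63.3 kcal/mol at ωB97M-V/def2-TZVP: it moves by -1.0 kcal/mol. Of its class 181 steps are computed alike: for them that move has a median of -1.5 kcal/mol, and eight of ten lie between -2.2 kcal/mol and -0.9 kcal/mol: this step lies inside that span. Add the class's median to a barrier at M06-2X/def2-TZVP: in eight of ten or more of these steps the sum lay within 0.7 kcal/mol of the barrier at ωB97M-V/def2-TZVP; on a next step of the class allow for as much. For this step too the sum came within the allowance: 62.8 kcal/mol, 0.5 kcal/mol from its barrier at ωB97M-V/def2-TZVP; with nothing added the two barriers lie 1.0 kcal/mol apart; this step is one of the 181 steps counted.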